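In the reaction `COC(OC)[C:9]1=[CH:8][C@H:4](C)[S:5](=O)(=O)[CH2:1]1>>COC(OC)[C:9](/[CH:8]=[CH:4]/C)=[CH2:1].O=[S:5]=O`, a methyl group and one hydrogen sit on C4, two oxo oxygens on S5, and two hydrogens on C1. C9 carries a dimethoxymethyl group, whose acetal carbon holds two methoxy groups and one hydrogen, and C8 carries one hydrogen. The reactant is a cyclic sulfone whose ring holds five atoms, four of them carbon and one sulfur. Within this ring, S5 is joined to C1 and C4, while C8 and C9 share the double bond and have no bond to sulfur. C4 is a stereocentre. The reaction opens the ring at sulfur: C4-S5 breaks and C1-S5 breaks, and S5 departs with its two oxygens as sulfur dioxide. C9-C1 rises to a double bond, which makes C1 a methylene end. C4-C8 rises to a double bond, and the stereocentre at C4 is gone. C8-C9 drops to a single bond, and the organic product is an open-chain diene with its two double bonds joined through that bond.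

For this reaction's class there is a card (a summary in numbers, counted over reactions of one class), made from 34 reactions that we computed ourselves; as drawn, each is a cheletropic loss of sulfur dioxide from a 3-sulfolene to a diene; all of them start from a 3-sulfolene with groups at positions 2 and 3, or 2 and 4, or a 2-substituted or 2,2-disubstituted 3-sulfolene; of each the card counts the path that forms the new stereogenic double bond in the (E) form. A barrier counts from the minimum at the reactant end of the path; all energies are electronic, at ωB97M-V/def2-TZVP//B3LYP-D3(BJ)/def2-SVP in the gas phase. The card's barriers: median 32.2 kcal/mol; eight in ten from 28.8 kcal/mol to 37.3 kcal/mol. The card checks itself: one member is left out and estimated by the median of the rest, and so each in turn; the mean miss is 2.6 kcal/mol, and for 47% of the members the estimate comes within two kcal/mol. Without this reaction in the count the card's median, its estimate, is 32.2 kcal/mol. This reaction's barrier from the calculation itself is 32.0 kcal/mol. This barrier lies inside the span in which eight of ten of the card's barriers lie. At 0.2 kcal/mol too high, the estimate's miss is smaller than the card's mean error of 2.6 kcal/mol. Of the two breaking bonds the card counts, in each reaction, the shorter and the longer; at the saddle point, for the shorter breaking bond (C1-S5 here) the card's middle eight tenths run from 2.07 Å to 2.28 Å, the card's estimate is 2.16 Å, the calculated length 2.15 Å; for the longer breaking bond (C4-S5 here) the card's middle eight tenths run from 2.40 Å to 2.49 Å, the card's estimate is 2.46 Å, the calculated length 2.43 Å.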